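Which bonds have to be made and which broken, atom by atom? Read them off the labels in the reaction: `Cl[C:6]#[N+:7][O-:9].C/[N:2]=[CH:1]/CC(F)(F)F>>C[N:2]1[C:6](Cl)=[N:7][O:9][C@@H:1]1CC(F)(F)F`. As drawn, from left to right, this step is a 1,3-dipolar cycloaddition of a nitrile oxide to an imine.

Take the new bonds to begin with: C6-N2 forms, and O9-C1 forms. And what is gone? No atom leaves either partner, and no bond disappears altogether. N2-C1 drops to a single bond, and C6-N7, drawn as a triple bond on the left, is drawn as a double bond on the right.

What are you holding on the left? One molecule is the nitrile oxide, a chain of chlorine, C6, N7 and O9, with a formal plus charge on N7 and a formal minus charge on O9. The other is the imine: N2 carries a methyl group, and C1 carries one hydrogen and a methylene group bearing a trifluoromethyl group.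

And on the right? You have one neutral molecule with a five-membered ring that runs N2, C6, N7, O9, C1 and back to N2. C6 bears the chlorine, and N2 is now bonded to three carbons. C1 is a stereocentre, drawn as a single enantiomer, with O9, N2, hydrogen and the methylene group around it.

Reaction energies are differences between the separate, relaxed molecules of the two sides; only the level of the energy changes: the geometries are those of B3LYP-D3(BJ)/def2-SVP; the energies are electronic, in the gas phase. This step's reaction energy is -50.2 kcal/mol at B3LYP-D3(BJ)/def2-SVP and -54.9 kcal/mol at ωB97M-V/def2-TZVP: the reaction energy shifts by -4.7 kcal/mol. For this class (74 counted steps), the shift has a median of -4.7 kcal/mol, eight of ten from -6.1 kcal/mol to -3.9 kcal/mol; this step is among those counted and lies inside that span. Given a further step of the class, the estimate of the reaction energy at ωB97M-V/def2-TZVP is the value at B3LYP-D3(BJ)/def2-SVP less 4.7 kcal/mol, allowing 1.4 kcal/mol, that span's farthest reach from its median; it is the shift's spread that the margin measures: how near either level comes to the true value is another matter. Worked on this step, -50.2 kcal/mol less 4.7 kcal/mol makes -54.9 kcal/mol: the value at ωB97M-V/def2-TZVP, to the tenth.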